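Which bonds have to be made and broken, named by their atom labels, in `C[CH:6]=[O:8].N[CH2:1][CH:5](O)[OH:7]>>O[CH:5]=[O:7].C[CH:6]([OH:8])[CH2:1]N`? Sorted by what happens to the bonds, this step stands with steps that start from two molecules, from a public data set, recomputed alike, in which likewise a carbon-carbon bond forms, a hydrogen-oxygen bond forms, a carbon-carbon bond breaks, a hydrogen-oxygen bond breaks, a carbon-oxygen single bond becomes a double bond and a carbon-oxygen double bond becomes a single bond. The class takes in which changing bonds share an atom and leaves out all else in a structure; in size the members go up to 10 non-hydrogen atoms.

What are the two molecules? One is acetaldehyde. Its carbonyl carbon C6 is double-bonded to O8 and carries a methyl group and a hydrogen. The other is a geminal diol, the hydrate of aminoacetaldehyde. Its C5 carries a hydrogen and two hydroxyl groups, one of which is O7 with H7. C5 is joined to C1, a methylene carbon that bears the amino group.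

Which atoms do the changing bonds connect? C1-C6 forms and C5-C1 breaks, and the methylene carbon C1 changes its partner from C5 to C6. H7-O8 forms and O7-H7 breaks, and H7 changes its partner from O7 to O8. C5-O7 rises to a double bond, and C6-O8 drops to a single bond. At the saddle point the reacting atoms form a ring of six atoms: C1, C5, O7, H7, O8 and C6.

What comes out? Two molecules leave: formic acid, built around C5, and an amino alcohol, in which C6 bears the new hydroxyl group and has C1 as its new neighbour.

Gas phase, electronic energies, barriers from the separated molecules; the geometries come from B3LYP-D3(BJ)/def2-SVP. From B3LYP-D3(BJ)/def2-SVP to ωB97M-V/def2-TZVP this step's barrier goes from 52.8 kcal/mol to 62.6 kcal/mol: by +9.8 kcal/mol. Over 119 steps of the class, computed alike, that change has a median of +9.9 kcal/mol; its middle eight tenths run from +7.4 kcal/mol to +12.7 kcal/mol: this step lies inside that span. What carries over to a next step computed alike is the barrier at B3LYP-D3(BJ)/def2-SVP plus the class's median, with an allowance of 2.8 kcal/mol, as an estimate of the barrier at ωB97M-V/def2-TZVP: it held in eight of ten or more of these steps. Taken as it is, this step's barrier at B3LYP-D3(BJ)/def2-SVP misses the one at ωB97M-V/def2-TZVP by 9.8 kcal/mol; once the median is added the distance is 0.1 kcal/mol (the sum: 62.7 kcal/mol): within the allowance. This step is one of the 119 steps counted.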